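Which bonds have to be made and which broken in `CCCc1ccc(/[N:6]=[CH:9]/[C:3](C)=[N+:5]=[N-:4])cc1>>CCCc1ccc(-[n:6]2[cH:9][c:3](C)[n:5][n:4]2)cc1`? One bond has to be made, N6-N4, and it joins the two ends of the chain N6, C9, C3, N5, N4. Every pair of neighbours along that chain stays bonded, so the remaining changes lie in bond order.

As drawn, from left to right, this step is a ring closure of an alpha-diazoimine to a 1,2,3-triazole.

What is the reactant? The molecule `CCCc1ccc(/[N:6]=[CH:9]/[C:3](C)=[N+:5]=[N-:4])cc1` carries a para-disubstituted benzene ring, with a propyl chain at one end and the imine nitrogen N6 at the other. N6 is doubly bonded to C9. C9 bears one hydrogen and is singly bonded to C3. C3 bears a methyl group and is the carbon of the diazo group: it is doubly bonded to N5, which is doubly bonded to the terminal N4. N5 carries the formal positive charge and N4 the formal negative charge.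

What sits at the two atoms that meet? N6 holds the aryl ring and has C9 as its other neighbour. N4 has N5 as its one neighbour.

What is new in the product? The molecule `CCCc1ccc(-[n:6]2[cH:9][c:3](C)[n:5][n:4]2)cc1` holds a new five-membered ring of three nitrogens and two carbons, and N6-N4 closes it. C9-C3, drawn single in the reactant, gains double-bond character. N6-C9 and C3-N5, drawn double in the reactant, are ring bonds in the product, and N5-N4 is a ring bond there as well. The formal charges of the diazo group are gone. N6 now has the aryl ring and two ring neighbours, C9 bears its hydrogen and C3 its methyl group.

Geometries from B3LYP-D3(BJ)/def2-SVP; on them electronic energies in the gas phase, barriers from the minimum at the reactant end of the path. +2.2 kcal/mol: by so much this step's barrier moves from B3LYP-D3(BJ)/def2-SVP, 6.6 kcal/mol, to ωB97M-V/def2-TZVP, 8.8 kcal/mol. The 31 steps of its class computed alike show +2.3 kcal/mol in the median for that change, eight of ten between +2.1 kcal/mol and +2.3 kcal/mol: this step lies inside that span. The barrier at B3LYP-D3(BJ)/def2-SVP with the class's median added came within 0.2 kcal/mol of the barrier at ωB97M-V/def2-TZVP in eight of ten or more of these steps: allow for as much on a next step of the class. For this step too the sum came within the allowance: 8.9 kcal/mol, 0.1 kcal/mol from its barrier at ωB97M-V/def2-TZVP; without the median added the miss is 2.2 kcal/mol; this step is one of the 31 steps counted.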